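The bonds to be made and broken in `CO[C@@H:3]1[CH:2]=[C:9](CC#N)[C:7]1=O>>CO/[CH:3]=[CH:2]\[C:9](CC#N)=[C:7]=O` lie among four labelled carbons: C3, C2, C9 and C7. As drawn, from left to right, this step is an electrocyclic ring opening of a cyclobutenone to a vinylketene. On the left stands a neutral four-membered carbocycle, with a ketone carbon and one carbon-carbon double bond in the ring. On the right stands a neutral open chain of the same atoms, with a ketene at one end of its carbon backbone and a methoxy-bearing alkene beside it. C7-C3 breaks, and C7 and C3 share no bond on the product side. No bond forms between atoms that are unconnected on the left. The other drawn changes lie along the chain. C2-C3 rises to a double bond. C7-C9 rises to a double bond. C9-C2 drops to a single bond. C3 carries the methoxy group and is a stereocentre as drawn on the left; on the right it is an alkene carbon, and the stereocentre is gone. The double bond at C2-C3 is drawn cis, with the methoxy group and C9 on the same side. C9 carries the cyanomethyl group and is the substituted terminal carbon of the ketene on the right. C7 carries the oxygen and is the central carbon of the ketene on the right. In this class one molecule becomes another; the geometries, the harmonic frequencies and the energies all come from one level, B3LYP-D3(BJ)/def2-SVP in the gas phase; both reaction energies are differences between the reactant and the product, each at its lowest located minimum, product side less reactant side; 298.15 K, every species an ideal gas at 1 atm. The correction of this step is -0.3 kcal/mol: its reaction energy is -6.8 kcal/mol in electronic energy and -7.1 kcal/mol in free energy. The number of molecules stays the same, so translation and nearly all rotation carry over: the entropy term alone comes to -0.4 kcal/mol; the rest of the correction, +0.1 kcal/mol, is zero-point energy and thermal enthalpy. Across all classes, over 14,077 computed steps in which one molecule becomes another (none larger than 26 non-hydrogen atoms), 0.0 kcal/mol is the median correction, and from -1.7 kcal/mol to +2.8 kcal/mol lie four in five; for any such step of a class not counted here the electronic reaction energy stands as the estimate; margin 2.8 kcal/mol. Within the class, over 919 counted steps, the correction has its median at -1.8 kcal/mol; -2.7 kcal/mol to -0.9 kcal/mol holds four of five; this step's own correction lies over that range. The finer rule puts the reaction energy in free energy of a further step of the class at its electronic reaction energy less 1.8 kcal/mol, margin 0.9 kcal/mol (how far that range reaches from its median); both margins are on the correction between the two kinds of energy, neither on the level's own error. This step by the coarser rule: -6.8 kcal/mol unchanged, against -7.1 kcal/mol from the calculation, a gap of 0.3 kcal/mol, inside that rule's margin of 2.8 kcal/mol. The class's rule yields -6.8 kcal/mol less 1.8 kcal/mol, that is -8.6 kcal/mol, and leaves 1.5 kcal/mol to the computed -7.1 kcal/mol: outside the class's margin of 0.9 kcal/mol; the nearer estimate is the coarser one.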